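Which bonds have to be made and broken between the labelled atoms of `[CH2:5]=[N+:1]=[N-:6].CS(=O)(=O)[C:9]#[N:4]>>CS(=O)(=O)[C:9]1=[N:4][N:6]=[N:1][CH2:5]1`?

The step drawn here, read from left to right, is a 1,3-dipolar cycloaddition of a diazo compound to a nitrile.

Two bonds have to be made: C5-C9 joins the diazo carbon to the nitrile carbon, and N6-N4 joins the terminal diazo nitrogen to the nitrile nitrogen. As drawn, nothing has to be broken outright. C5-N1 drops to a single bond, and the triple bond C9-N4 becomes a double bond. On the left stand diazomethane, with a positive charge on the central N1 and a negative charge on the terminal N6, and methanesulfonyl cyanide, whose nitrile carbon C9 is bonded to the sulfur of the sulfonyl group. On the right stands one neutral molecule, a five-membered ring of C5, C9, N4, N6 and N1, with its three nitrogens in a row. In that ring, C5 is a methylene carbon and C9 carries the methanesulfonyl group.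

A reaction energy is the difference between the separate, relaxed molecules of the two sides; one set of geometries, optimised at B3LYP-D3(BJ)/def2-SVP, serves both levels; electronic energies in the gas phase are used throughout. From B3LYP-D3(BJ)/def2-SVP to ωB97M-V/def2-TZVP this step's reaction energy goes from -23.2 kcal/mol to -25.5 kcal/mol: a shift of -2.3 kcal/mol. For this class (63 counted steps), the shift has a median of -2.8 kcal/mol, eight of ten from -4.2 kcal/mol to -0.4 kcal/mol; this step, one of those counted, lies inside that span. For a further step of this class, take 2.8 kcal/mol off its reaction energy at B3LYP-D3(BJ)/def2-SVP to estimate the one at ωB97M-V/def2-TZVP, with a margin of 2.4 kcal/mol, as far as that span reaches from the median; what the margin covers is the shift's spread among the counted steps, not the error of either level. For this step the rule yields -23.2 kcal/mol less 2.8 kcal/mol, that is -26.0 kcal/mol, against -25.5 kcal/mol at ωB97M-V/def2-TZVP; 0.5 kcal/mol apart, inside the margin.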